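Trust only what the drawing shows, to begin with. At the reactant end of the path there are two partners, `COC(=O)[N-:6]/[N+:7](C)=[N:4]/C` and `C[CH:5]=[CH2:8]`, with no bond between them. The drawn product is `COC(=O)[N:6]1[N:7](C)[N:4](C)[C@@H:5](C)[CH2:8]1`. As drawn, from left to right, this step is a 1,3-dipolar cycloaddition of an azimine to an alkene.

Check each atom. In the left-hand partner, N6 bears the methoxycarbonyl group and a formal negative charge. N7, its neighbour, bears a methyl group and a formal positive charge, and it is double-bonded to N4, which bears a methyl group of its own. In the right-hand partner, C5 bears a methyl group and is double-bonded to the methylene end, C8. In the product these atoms close a ring of five: N6, N7, N4, C5 and C8, in that order around the ring. Now count what the drawing demands. Two bonds form, N4-C5 and N6-C8. N4-N7 drops to a single bond, and C5-C8 drops to a single bond. N6 and N7 stay joined on both sides of the drawing. The drawing says nothing on timing or on energy; for those the calculation has to speak.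

Before any figure, the terms. In what follows, energies are given in electronic energy at B3LYP-D3(BJ)/def2-SVP in the gas phase, unless something else is named, and a barrier is counted from the complex of the two partners. Likewise, by bond order is meant the Wiberg bond order in the IAO basis, by charge the IAO charge.

Start with N4 and C5, and with N6 and C8: what separates them? At 1% of the stretch of the path in which the bonds change the electronic energy at B3LYP-D3(BJ)/def2-SVP in the gas phase is 5.5 kcal/mol above the complex of the two partners, with N4-C5 at 2.74 Å (bond order 0.05), N6-C8 at 2.64 Å (0.05).

Where does the transition state lie? The transition state lies at 52% of the stretch of the path in which the bonds change. How high does it stand? The calculation gives a 12.8 kcal/mol barrier in electronic energy above the complex of the two partners at B3LYP-D3(BJ)/def2-SVP in the gas phase. Beside it stands a 17.3 kcal/mol barrier in electronic energy above the complex of the two partners at ωB97M-V/def2-TZVP//B3LYP-D3(BJ)/def2-SVP in the gas phase. Which of the two new bonds, N4-C5 or N6-C8, has come further there? At the transition state, N4-C5 and N6-C8 are about equally far along. And how far have the bond changes come at that point? Judged by how far the bond changes have come at the transition state, 37% on average (under 40% early, over 60% late), the transition state is early; the per cent of the stretch says where it lies on the way, which is another measure.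

One saddle point proves little about the whole course, so ask it outright: do N4-C5 and N6-C8 change together or one after the other? Along the path N4-C5 and N6-C8 change together. The path runs in one stage.

Now N4-C5 and N6-C8 once more: what do their lengths and bond orders say on the product side of the saddle point? At 75% of the stretch of the path in which the bonds change the electronic energy at B3LYP-D3(BJ)/def2-SVP in the gas phase is 3.6 kcal/mol above the complex of the two partners, with N4-C5 at 1.87 Å (bond order 0.70), N6-C8 at 1.83 Å (0.69). The point at 75% of that stretch is not the path's end: its energy stands 37.1 kcal/mol above the minimum at the product end of the path. The step as drawn comes to a -33.5 kcal/mol reaction energy in electronic energy between the minima at the two ends of the path at B3LYP-D3(BJ)/def2-SVP in the gas phase.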